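Trace the step `CN(C)C(=O)[C@@:2](C)([CH3:3])[Se@@:1](C)=[O:7]>>CN(C)C(=O)[C:2](C)=[CH2:3].C[Se:1][OH:7]` along its path, and state where its transition state lies and how high its barrier is.

H3-O7 has to form, and H3-C3 and C2-Se1 have to break. C3-C2 rises to a double bond, and Se1-O7 drops to a single bond. As drawn, from left to right, this step is a selenoxide syn elimination.

The reactant is `CN(C)C(=O)[C@@:2](C)([CH3:3])[Se@@:1](C)=[O:7]`. C2 carries four groups: the dimethylamide group through its carbonyl carbon, a methyl group, C3 and Se1. C3 is a methyl carbon, and H3 is one of its three hydrogens. Se1 carries three groups: C2, a methyl group and O7, which is drawn double-bonded to it. No formal charge is drawn on Se1 or on O7. H3 starts on C3 and ends on O7, so the oxygen of the reactant is the atom that receives it. C3 keeps its two other hydrogens and becomes the methylene end of `[CH2:3]=[C:2](C)C(=O)N(C)C`, where C2 still holds the dimethylamide group and the methyl group. Se1 keeps its methyl group and O7 and stands in `C[Se:1][OH:7]`, with the former H3 now on O7.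

In what comes, barriers are counted from the minimum at the reactant end of the path; unless something else is named they are given in electronic energy, in the gas phase, at B3LYP-D3(BJ)/def2-SVP. By bond order is meant the Wiberg bond order in the IAO basis, by charge the IAO charge.

Three bonds are the ones to read along the path: H3-O7 for the hydrogen arriving on oxygen, H3-C3 for the hydrogen leaving carbon, and C2-Se1 for the selenium leaving carbon. Look at these three near the start of the stretch in which they change. 4% into the stretch of the path in which the bonds change, the electronic energy at B3LYP-D3(BJ)/def2-SVP in the gas phase stands at 4.0 kcal/mol above the minimum at the reactant end of the path; H3-O7 is 1.89 Å long (bond order 0.08), H3-C3 is 1.11 Å long (0.87), C2-Se1 is 2.24 Å long (0.70).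

Where does the transition state lie? The transition state lies at 45% of the stretch of the path in which the bonds change.

How far have the bond changes come there? Judged by how far the bond changes have come at the transition state, 47% on average (under 40% early, over 60% late), the transition state is central; the per cent of the stretch says where it lies on the way, which is another measure. The path runs in one stage.

How high is the transition state? The calculation gives a barrier of 14.3 kcal/mol in electronic energy above the minimum at the reactant end of the path at B3LYP-D3(BJ)/def2-SVP in the gas phase. Beside it stands a barrier of 21.7 kcal/mol in electronic energy above the minimum at the reactant end of the path at ωB97M-V/def2-TZVP//B3LYP-D3(BJ)/def2-SVP in the gas phase.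

Read H3-O7, H3-C3 and C2-Se1 again on the product side of the transition state. 74% into the stretch of the path in which the bonds change, the electronic energy at B3LYP-D3(BJ)/def2-SVP in the gas phase stands at 4.2 kcal/mol above the minimum at the reactant end of the path; H3-O7 is 0.99 Å long (bond order 0.77), H3-C3 is 1.82 Å long (0.10), C2-Se1 is 2.67 Å long (0.17).

The point at 74% of that stretch is not the path's end: its energy stands 19.8 kcal/mol above the minimum at the product end of the path. The step has a -15.6 kcal/mol reaction energy in electronic energy between the minima at the two ends of the path at B3LYP-D3(BJ)/def2-SVP in the gas phase.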